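Study notes, one step: `FC(F)(F)[C:9]#[C:8][CH2:1][O:6][S:7]c1ccccc1>>FC(F)(F)[C:9](=[C:8]=[CH2:1])[S@:7](c1ccccc1)=[O:6]`.

The forecaster pictured one concerted shift with no intermediate. It reasoned that the lone pair on S7 would attack C9 and that O6 would stay on sulfur.

Now what the drawing itself gives. In the reactant a trifluoromethyl group stands on C9, C9 is triple-bonded to C8, and C8 carries the methylene carbon C1. C1 is bonded to O6, O6 is bonded to S7, and S7 carries the phenyl ring. In the product S7 is bonded to C9 and still carries its phenyl ring, O6 is double-bonded to S7, and C9, C8 and C1 make up an allene chain. C9-S7 forms and C1-O6 breaks. C8-C1 rises to a double bond, O6-S7 rises to a double bond, and C9-C8 goes from triple to double as drawn. At the transition state the reacting atoms form a ring of five atoms.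

As drawn, from left to right, this step is a [2,3]-sigmatropic rearrangement of a propargylic sulfenate to an allenyl sulfoxide.

The forecaster reasoned that the trifluoromethyl group on C9 should draw electron density away from the alkyne end. That would make C9 a better acceptor for the sulfur lone pair and should lower the barrier somewhat. It expected a shift of this sort to pass easily near room temperature.

The forecaster then turned to the geometry. It reasoned that a bond to a large, polarizable atom like sulfur would still be long at the transition state, well beyond its final length. It expected the carbon-oxygen bond to be stretched from a normal single bond. It judged that the transition state would be central, with bond making and bond breaking in balance.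

On to the calculation, energies to begin with. A note on conventions: here the level is ωB97M-V/def2-TZVP//B3LYP-D3(BJ)/def2-SVP in the gas phase, energies are told in free energy (low modes after Grimme, 1 atm) and a barrier is measured from the reactant at its lowest located minimum, save where something else is named.

Going from `FC(F)(F)C#CCOSc1ccccc1` over the saddle point, the calculation gives a barrier that comes to 18.5 kcal/mol in free energy (low modes after Grimme, 1 atm) above the reactant at its lowest located minimum at ωB97M-V/def2-TZVP//B3LYP-D3(BJ)/def2-SVP in the gas phase. The blind forecast of 16.0 kcal/mol for the barrier in free energy (low modes after Grimme, 1 atm) above the reactant at its lowest located minimum at ωB97M-V/def2-TZVP//B3LYP-D3(BJ)/def2-SVP in the gas phase proved 2.5 kcal/mol too low.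

On the other side of the saddle point stands `C=C=C([S@@](=O)c1ccccc1)C(F)(F)F`, with a reaction energy of -4.6 kcal/mol in free energy (low modes after Grimme, 1 atm) between the reactant and the product, each at its lowest located minimum at ωB97M-V/def2-TZVP//B3LYP-D3(BJ)/def2-SVP in the gas phase.

Next the saddle point itself. The optimised structure has a single imaginary frequency of 368i cm-1, and the path has a single stage.

Now the new bond between sulfur and carbon. The path offers C9-S7 at 1.88 Å at the product end of the path and C9-S7 at 2.18 Å at the transition state. The forecast of 2.45 Å for C9-S7 proved 0.27 Å too long.

The breaking bond gets the same treatment. Here the computed path has C1-O6 at 1.42 Å at the reactant end of the path and C1-O6 at 1.79 Å at the transition state. The forecast of 1.95 Å for C1-O6 proved 0.16 Å too long.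

Charges and bond orders next: charges are IAO charges and bond orders are Wiberg bond orders in the IAO basis, at B3LYP-D3(BJ)/def2-SVP. Sulfur comes with S7 with a charge of 0.36 e at the reactant end of the path and S7 with a charge of 0.77 e at the transition state. Its oxygen neighbour comes with O6 with a charge of -0.49 e at the reactant end of the path and O6 with a charge of -0.63 e at the transition state.

Along the carbon chain and between oxygen and sulfur, the saddle point carries a bond order of 1.37 for C8-C1, a bond order of 2.23 for C9-C8 and a bond order of 1.09 for O6-S7.

Last question: how far have the two bonds that form and break come? The same structure has a bond order of 0.46 for C9-S7 and a bond order of 0.54 for C1-O6. C9-S7 stands at 61% of its change in bond order, and C1-O6 stands at 44% of its change in bond order. On average the two forming and breaking bonds stand at 52% of their change in bond order. The blind forecast that the transition state would be central holds: the saddle point is central.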